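What is the barrier of this step, and how does its number depend on the kind of energy and on the point from which it is counted? In `C1CO[B:6]([CH2:9][CH:8]=[CH2:5])O1.C1COC([CH:1]=[O:2])O1>>C1COC([C@@H:1]([CH2:5][CH:8]=[CH2:9])[O:2][B:6]2OCCO2)O1`, B6 sits in a five-membered ring between two oxygens and carries a three-carbon allyl chain through C9, while the aldehyde carbon C1 is attached to a second five-membered ring with two oxygens. As drawn, from left to right, this step is an allylboration of an aldehyde. The bonds C5-C1 and B6-O2 form and C9-B6 breaks; C8-C9 rises to a double bond, while C5-C8 and O2-C1 each drop to a single bond. At the transition state the reacting atoms form a ring of six atoms, in a boat shape.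

From the structures one would expect the two oxygens on boron to temper its acidity, which would leave a real barrier. The forecaster reasoned that eclipsing contacts in the boat would add to that barrier. The forecaster expected the exchange of a carbon-boron bond and a carbon-oxygen double bond for a carbon-carbon single bond and a very strong boron-oxygen bond to release a great deal of energy.

To put a number on the climb, energies are given in electronic energy at ωB97M-V/def2-TZVP//B3LYP-D3(BJ)/def2-SVP in the gas phase, unless something else is named, and a barrier is counted from the separated molecules. The calculation places the saddle point at a 7.0 kcal/mol barrier in electronic energy above the separated molecules at ωB97M-V/def2-TZVP//B3LYP-D3(BJ)/def2-SVP in the gas phase. On the height of this barrier, the blind forecast of 15.0 kcal/mol for the barrier in electronic energy above the separated molecules at ωB97M-V/def2-TZVP//B3LYP-D3(BJ)/def2-SVP in the gas phase came out 8.0 kcal/mol too high.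

The kinds of energy now follow one another. With the zero-point term the climb comes to a 9.0 kcal/mol barrier in electronic energy with zero-point energy above the separated molecules at ωB97M-V/def2-TZVP//B3LYP-D3(BJ)/def2-SVP in the gas phase. The next kind brings a 7.7 kcal/mol barrier in enthalpy above the separated molecules at ωB97M-V/def2-TZVP//B3LYP-D3(BJ)/def2-SVP in the gas phase. One step on stands a 25.1 kcal/mol barrier in free energy (harmonic, 1 atm) above the separated molecules at ωB97M-V/def2-TZVP//B3LYP-D3(BJ)/def2-SVP in the gas phase. A change of standard state leads to a 23.2 kcal/mol barrier in free energy (harmonic, 1 M) above the separated molecules at ωB97M-V/def2-TZVP//B3LYP-D3(BJ)/def2-SVP in the gas phase.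

The treatment of low modes after Grimme gives each vibration an entropy between that of a harmonic oscillator and that of a free rotor, the closer to the rotor the softer the vibration, while zero-point energy and enthalpy stay harmonic. This treatment yields a 24.5 kcal/mol barrier in free energy (low modes after Grimme, 1 atm) above the separated molecules at ωB97M-V/def2-TZVP//B3LYP-D3(BJ)/def2-SVP in the gas phase. At the other standard state it yields a 22.6 kcal/mol barrier in free energy (low modes after Grimme, 1 M) above the separated molecules at ωB97M-V/def2-TZVP//B3LYP-D3(BJ)/def2-SVP in the gas phase.

The count can also begin at a second starting point. The same saddle point then stands at a 14.3 kcal/mol barrier in electronic energy above the complex of the two partners at ωB97M-V/def2-TZVP//B3LYP-D3(BJ)/def2-SVP in the gas phase. Its thermal counterparts include a 13.3 kcal/mol barrier in enthalpy above the complex of the two partners at ωB97M-V/def2-TZVP//B3LYP-D3(BJ)/def2-SVP in the gas phase and an 18.3 kcal/mol barrier in free energy (harmonic, 1 atm) above the complex of the two partners at ωB97M-V/def2-TZVP//B3LYP-D3(BJ)/def2-SVP in the gas phase.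

The path leads on to `[CH2:9]=[CH:8][CH2:5][C@@H:1]([O:2][B:6]1OCCO1)C1OCCO1`, in which C1 carries the allyl chain through C5 and O2 is bound to B6. For this end of the step the calculation has a reaction energy of -38.6 kcal/mol in electronic energy between the minima at the two ends of the path at ωB97M-V/def2-TZVP//B3LYP-D3(BJ)/def2-SVP in the gas phase. Beside it stands a reaction energy of -38.2 kcal/mol in electronic energy between the minima at the two ends of the path at B3LYP-D3(BJ)/def2-SVP in the gas phase. The third figure is a reaction energy of -47.8 kcal/mol in electronic energy between the separate, relaxed molecules of the two sides at ωB97M-V/def2-TZVP//B3LYP-D3(BJ)/def2-SVP in the gas phase. The blind forecast of -30.0 kcal/mol for the reaction energy in electronic energy between the separate, relaxed molecules of the two sides at ωB97M-V/def2-TZVP//B3LYP-D3(BJ)/def2-SVP in the gas phase came out 17.8 kcal/mol too high.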